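Read as drawn, the two reactions share one dipole, the azomethine ylide `[CH2-:1]/[N+:2](C)=[CH:7]\C#N`: C1 is an unsubstituted methylene end, N2 carries a methyl group, and C7 carries the cyano group. The partner is a terminal alkene in each case, `[CH2:9]=[CH:4]C1CC1` for the cyclopropyl member and `[CH2:9]=[CH:4]COC` for the methoxymethyl member, with C9 as its unsubstituted end and C4 as the carbon that bears the group. Two bonds form, C1-C9 and C7-C4, and C4-C9 and N2-C7 each drop to a single bond. The products `C[N:2]1[CH2:1][CH2:9][C@@H:4](C2CC2)[C@@H:7]1C#N` and `COC[C@H:4]1[CH2:9][CH2:1][N:2](C)[C@@H:7]1C#N` each contain a five-membered ring with one nitrogen. The one change stands on C4, an atom that takes up a new bond: the cyclopropyl ring is attached to it directly, whereas a methylene stands between C4 and the ether oxygen of the methoxymethyl group. Both transition states are endo.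

The forecaster reasoned that the ylide would be nucleophilic at C1, and that the barrier would depend on how well the alkene accepts electron density and on how much the group on C4 resists the new bond to C7. A cyclopropyl ring on C4 should donate through its bent bonds into the alkene, and it should make the alkene a poorer acceptor. It should also resist as a rigid group sitting right at C4. The methoxymethyl arm would offer only a weak inductive pull from its oxygen, and that pull should be mildly helpful. Its chain could rotate away from the forming ring. The forecaster concluded that the methoxymethyl member would have the lower barrier, and it guessed the size of the gap.

For what follows, barriers are counted from the separated molecules; unless something else is named they are given in electronic energy, in the gas phase, at ωB97M-V/def2-TZVP//B3LYP-D3(BJ)/def2-SVP. Now the order of the two members: the blind forecast that the methoxymethyl member would have the lower barrier holds: the barrier in electronic energy above the separated molecules at ωB97M-V/def2-TZVP//B3LYP-D3(BJ)/def2-SVP in the gas phase for the cyclopropyl member, 3.7 kcal/mol, is higher than that for the methoxymethyl member, 1.3 kcal/mol. In the calculation, the barrier in electronic energy above the separated molecules at ωB97M-V/def2-TZVP//B3LYP-D3(BJ)/def2-SVP in the gas phase of the methoxymethyl member lies 2.4 kcal/mol below that of the cyclopropyl member. The blind forecast of 2.0 kcal/mol for the gap by which the methoxymethyl member would lie below the other, both barriers taken in electronic energy above the separated molecules at ωB97M-V/def2-TZVP//B3LYP-D3(BJ)/def2-SVP in the gas phase, came out 0.4 kcal/mol too small, which counts as a hit.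

For the transition states, charges are IAO charges and bond orders are Wiberg bond orders in the IAO basis, at B3LYP-D3(BJ)/def2-SVP. The group stands on C4. The bond to ask about next is C7-C4, with C1-C9 beside it. In the optimised structures, C1-C9 at the transition state of the cyclopropyl member, 2.26 Å, is shorter than C7-C4, 2.54 Å, and C7-C4 at the transition state of the methoxymethyl member, 2.52 Å, is longer than C1-C9, 2.28 Å. Taking the two members side by side, the two members are about the same in the C7-C4 distance, the C1-C9 distance, the charge on C7, the charge on C1, the charge on C4 and the charge on C9, all at the transition state. As for the position on the path, the transition state is early in both members. At the end of the step, the reaction energy in electronic energy between the separate, relaxed molecules of the two sides at ωB97M-V/def2-TZVP//B3LYP-D3(BJ)/def2-SVP in the gas phase for the cyclopropyl member, -64.1 kcal/mol, is higher than that for the methoxymethyl member, -66.8 kcal/mol. The final comparison returns to the barriers: the barrier in electronic energy above the separated molecules at B3LYP-D3(BJ)/def2-SVP in the gas phase for the methoxymethyl member, -3.3 kcal/mol, is lower than that for the cyclopropyl member, 0.4 kcal/mol.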